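What has to change, bond by bond, in the step `COC[C:1](=[O:5])[CH2:3][B:8](C)C>>COC[C:1]([O:5][B:8](C)C)=[CH2:3]`? The bond B8-O5 has to be made and the bond B8-C3 has to be broken. The step drawn here, read from left to right, is a 1,3-shift of boron from carbon to oxygen in an alpha-boryl ketone. The reactant, `COC[C:1](=[O:5])[CH2:3][B:8](C)C`, is a ketone with two different arms on its carbonyl carbon C1. One arm is a methoxymethyl group: a methylene joined to C1 and, through an ether oxygen, to a methyl group. The other arm is the methylene C3, which carries two hydrogens and the dimethylboryl group. Boron B8 has three bonds in the reactant, all of them to carbon: one to C3 and one to each of its two methyl groups. O5 is joined to C1 alone, by a double bond. Along the drawn chain, B8 is bonded to C3, C3 to C1 and C1 to O5, so B8 and O5 stand at the two ends of a chain of four atoms. Two bonds on that chain change their order, and neither of them is a bond to boron. C3-C1 rises to a double bond. C1-O5 drops to a single bond. C1 has three neighbours on both sides of the arrow: O5, C3 and the methylene of the methoxymethyl group. B8 keeps its two methyl groups, C3 keeps its two hydrogens, and neither structure carries a formal charge. The product, `[CH2:3]=[C:1](COC)[O:5][B:8](C)C`, is a boron enolate, with a methylene end at C3 and an oxygen O5 that bridges C1 and B8. B3LYP-D3(BJ)/def2-SVP, gas phase, for energies, geometries and harmonic frequencies alike; in this class one molecule passes through the saddle point, and both barriers count from the reactant at its lowest located minimum. Zero-point energy is what a molecule's vibrations keep at absolute zero; a barrier takes in its change from starting point to saddle point. 11.1 kcal/mol in electronic energy, 10.8 kcal/mol with zero-point energy: a correction of -0.3 kcal/mol. Four in five of 59 counted reactions of the class show a correction from -2.0 kcal/mol to -0.1 kcal/mol, median -0.8 kcal/mol. For a further reaction of the class: its electronic barrier less 0.8 kcal/mol, margin 1.2 kcal/mol: enough in at least four of five counted reactions. For this reaction the median correction gives 10.3 kcal/mol, the computed barrier 10.8 kcal/mol: a gap of 0.5 kcal/mol, inside the margin.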